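`CC(=O)O[C@@H:8]1[CH2:7][CH:6]=[N:5]1`

An acetoxy group sits on C8, which also carries one hydrogen and is bonded to N5 and C7. C7 is a methylene carbon, and its other neighbour is C6, which carries one hydrogen and is doubly bonded to N5. The ring as drawn has four atoms. The step in question is `CC(=O)O[C@@H:8]1[CH2:7][CH:6]=[N:5]1>>CC(=O)O/[CH:8]=[N:5]\[CH:6]=[CH2:7]`. The step drawn here, read from left to right, is a four-electron ring opening of a 1-azetine.

Reading the two sides against each other, C7-C8 breaks. C7-C6 rises to a double bond, N5-C8 rises to a double bond, and C6-N5 drops to a single bond. The acetoxy group stays on C8. Several things remain open. How far has the breaking bond stretched at the saddle point? How much of it is left there, and what have the other three bonds done meanwhile? Does charge shift between the two carbons that part? How high is the barrier, and where does the step end?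

Start with the length of the breaking bond. The calculation has C7-C8 at 1.56 Å at the reactant end of the path and C7-C8 at 2.14 Å at the transition state. Is that structure a true saddle point? The optimised geometry has a single imaginary frequency of 734i cm-1.

A length alone leaves open how much bond remains. Here the bond orders are of Wiberg's kind, in the IAO basis and the charges are IAO charges, at B3LYP-D3(BJ)/def2-SVP. The saddle point has C7-C8 with a bond order of 0.54 at the transition state. C7-C8 has covered 48% of the way to its product bond order. The three remaining bonds appear as C7-C6 with a bond order of 1.35, N5-C8 with a bond order of 1.33 and C6-N5 with a bond order of 1.56. Where between reactant and product does this structure lie? This is a central transition state. Does anything stop along the way? The path has a single stage.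

What of the two carbons that part? For the methylene carbon the calculation has C7 with a charge of -0.30 e at the reactant end of the path and C7 with a charge of -0.37 e at the transition state. The carbon bearing the acetoxy group has C8 with a charge of 0.20 e at the reactant end of the path and C8 with a charge of 0.23 e at the transition state.

What does all this cost? Before any figure, the terms: barriers are counted from the minimum at the reactant end of the path; unless something else is named they are given in electronic energy, in the gas phase, at ωB97M-V/def2-TZVP//B3LYP-D3(BJ)/def2-SVP. Is the height tied to one method? The barrier in electronic energy above the minimum at the reactant end of the path in the gas phase, always with the saddle point and the minima on both sides as optimised at B3LYP-D3(BJ)/def2-SVP, comes to 39.4 kcal/mol at B3LYP-D3(BJ)/def2-SVP, 40.6 kcal/mol at B3LYP/6-31G(d), 43.0 kcal/mol at M06-2X/6-311+G(d,p), 44.6 kcal/mol at ωB97X-D/def2-SVP and 43.1 kcal/mol at ωB97M-V/def2-TZVP. Does a continuum medium change the figure? Going from the gas phase to the SMD (solvation model based on density) continuum model of acetonitrile at B3LYP-D3(BJ)/def2-SVP, in electronic energy, raises the barrier, counted from the reactant at its lowest located minimum, by 1.6 kcal/mol.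

And where does the step end? The open chain stands at a reaction energy in electronic energy between the minima at the two ends of the path at ωB97M-V/def2-TZVP//B3LYP-D3(BJ)/def2-SVP in the gas phase that comes to -5.0 kcal/mol.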